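Question: for the addition of `[CH2:5]=[O:9]` to `C=[CH:8][C:1](=[CH2:2])C` that gives `C=C=C(C)CCO`, how high is the barrier at each of the levels applied to the optimised structures?

Answer: at the saddle point the reacting atoms form a ring of six, namely C5, C2, C1, C8, H8 and O9. Going round this ring, every bond of it changes. The labelled reaction is `[O:9]=[CH2:5].C=[CH:8][C:1](C)=[CH2:2]>>C=[C:8]=[C:1](C)[CH2:2][CH2:5][OH:9]`. The methylene carbon C5 of the aldehyde meets the terminal methylene carbon C2 of the second molecule, and C5-C2 forms. The oxygen O9 takes up the hydrogen H8, and O9-H8 forms. That hydrogen comes from C8, and C8-H8 breaks. Within the carbon chain, C2-C1 drops to a single bond and C1-C8 rises to a double bond. C8 keeps the double bond to its own terminal methylene group, so in the product it carries two double bonds and stands between C1 and that methylene carbon. In the aldehyde, C5-O9 drops to a single bond, and the oxygen ends as the hydroxyl group of the chain. Two bonds form and one breaks, all in the same step, and two molecules become one.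

The saddle point and the minima on both sides were optimised at B3LYP-D3(BJ)/def2-SVP in the gas phase, and the remaining levels are single points on these structures. A convention is needed for the energies: what follows is electronic energy at B3LYP-D3(BJ)/def2-SVP in the gas phase wherever nothing else is named, with each barrier counted from the separated molecules. How high is the climb at the level of the optimisation itself? For this the result is a barrier of 29.6 kcal/mol in electronic energy above the separated molecules at B3LYP-D3(BJ)/def2-SVP in the gas phase.

What does each further level give for the same saddle point, and which way does its shift go? The closest in name comes next, and it yields a barrier of 33.5 kcal/mol in electronic energy above the separated molecules at B3LYP/def2-SVP//B3LYP-D3(BJ)/def2-SVP in the gas phase. As for the difference, set against B3LYP-D3(BJ)/def2-SVP, B3LYP/def2-SVP//B3LYP-D3(BJ)/def2-SVP raises the barrier, counted from the separated molecules, by 3.9 kcal/mol, both in electronic energy in the gas phase. Then the name changes in both of its parts, and the calculation finds a barrier of 35.2 kcal/mol in electronic energy above the separated molecules at M06-2X/def2-TZVP//B3LYP-D3(BJ)/def2-SVP in the gas phase. Here, set against B3LYP-D3(BJ)/def2-SVP, M06-2X/def2-TZVP//B3LYP-D3(BJ)/def2-SVP raises the barrier, counted from the separated molecules, by 5.5 kcal/mol, both in electronic energy in the gas phase. The remaining level leads to a barrier of 35.4 kcal/mol in electronic energy above the separated molecules at ωB97M-V/def2-TZVP//B3LYP-D3(BJ)/def2-SVP in the gas phase. For this one, set against B3LYP-D3(BJ)/def2-SVP, ωB97M-V/def2-TZVP//B3LYP-D3(BJ)/def2-SVP raises the barrier, counted from the separated molecules, by 5.8 kcal/mol, both in electronic energy in the gas phase.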